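In `C[Si:4](C)(C)[C:3](c1ccoc1)=[O:7]>>C[Si:4](C)(C)[O:7][C:3]c1ccoc1`, the left side is a single neutral molecule whose carbonyl carbon, C3, holds a double bond to O7, a single bond to Si4 and a single bond to a furan ring. The ring carbon attached to C3 lies one atom removed from the ring oxygen. Si4 bears three methyl groups, and its fourth bond is the one to C3. O7 is terminal, bonded to C3 alone. The step drawn here, read from left to right, is a 1,2-shift of silicon from carbon to oxygen in an acylsilane. The right side is again a single neutral molecule, `C[Si:4](C)(C)[O:7][C:3]c1ccoc1`, built from the same atoms. One bond is new, Si4-O7, and it links the silicon to the atom that is the carbonyl oxygen of the reactant. One bond is gone, Si4-C3, the link between the silicon and the carbonyl carbon. C3-O7 drops to a single bond. O7 now bridges Si4 and C3, as a two-coordinate oxygen between silicon and carbon. C3 carries two bonds on the right, to O7 and to the furan ring, with no hydrogen on it and no formal charge. As drawn, the product is a carbene, with a trimethylsiloxy group on its carbene carbon. In this class one molecule becomes another; energies, geometries and harmonic frequencies alike come from B3LYP-D3(BJ)/def2-SVP, gas phase; each reaction energy is the difference between the reactant and the product, each at its lowest located minimum: what the product side has, less what the reactant side has; 298.15 K, every species an ideal gas at 1 atm. A correction of -1.0 kcal/mol leads from this step's reaction energy of 28.7 kcal/mol in electronic energy to 27.7 kcal/mol in free energy. The number of molecules stays the same, so translation and nearly all rotation carry over: the entropy term alone comes to -0.3 kcal/mol; the rest of the correction, -0.7 kcal/mol, is zero-point energy and thermal enthalpy. Over 14,077 computed steps of every class in which one molecule becomes another (up to 26 non-hydrogen atoms), the corrections have their median at 0.0 kcal/mol; -1.7 kcal/mol to +2.8 kcal/mol holds four in five; without a class to go by, the estimate is the electronic reaction energy itself, give or take 2.8 kcal/mol. Set apart as this class, 105 counted steps show a median correction of -0.8 kcal/mol, with -1.5 kcal/mol to -0.1 kcal/mol for four in five; this step's own correction lies inside that range. On a further step of the class the estimate of the reaction energy in free energy is its electronic reaction energy less 0.8 kcal/mol, give or take 0.7 kcal/mol (how far that range reaches from its median); the two margins come from how far the corrections scatter; the error of the level itself is in neither. This step by the coarser rule: 28.7 kcal/mol unchanged, against 27.7 kcal/mol from the calculation, a gap of 1.0 kcal/mol, inside that rule's margin of 2.8 kcal/mol. The class's rule on this step: 28.7 kcal/mol less 0.8 kcal/mol gives 27.9 kcal/mol, 0.2 kcal/mol from the computed 27.7 kcal/mol, inside the class's margin of 0.7 kcal/mol; here the class's rule comes nearer.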